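`Clc1ccc([C:2]#[N+:6][S-:8])cc1.CO[C:1]#[CH:5]`

Question: what does this step make of its two molecules, and how does it stand in its class?

A methoxy group sits on C1 and a para-chlorophenyl ring on C2, with one hydrogen on C5 and nothing further on N6 or S8, in the reaction as drawn: `Clc1ccc([C:2]#[N+:6][S-:8])cc1.CO[C:1]#[CH:5]>>CO[c:1]1[c:2](-c2ccc(Cl)cc2)[n:6][s:8][cH:5]1`. The step drawn here, read from left to right, is a 1,3-dipolar cycloaddition of a nitrile sulfide to an alkyne.

The left side holds two molecules. `[S-:8][N+:6]#[C:2]c1ccc(Cl)cc1` is the nitrile sulfide, an open chain in which C2 is triple-bonded to N6, N6 carries a positive formal charge and S8 a negative one. `[CH:5]#[C:1]OC` is the alkyne, methoxyacetylene, with a triple bond between C1 and C5, C5 being its terminal carbon. The right side holds one molecule, `CO[c:1]1[cH:5][s:8][n:6][c:2]1-c1ccc(Cl)cc1`, an isothiazole: a five-membered ring with no formal charges. The new bond C2-C1 joins the carbon bearing the aryl ring to the carbon bearing the methoxy group. The new bond S8-C5 joins sulfur to the carbon bearing the hydrogen. No bond is gone outright: C2-N6 and C1-C5, both triple on the left, are ring bonds on the right.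

By reaction energy is meant the difference between the separate, relaxed molecules of the two sides; both levels are run on one set of geometries, from B3LYP-D3(BJ)/def2-SVP; all energies are electronic energies in the gas phase. This step's reaction energy is -86.1 kcal/mol at M06-2X/def2-TZVP and -93.2 kcal/mol at ωB97M-V/def2-TZVP: a shift of -7.1 kcal/mol. For this class (396 counted steps), the shift has a median of -6.8 kcal/mol, eight of ten from -7.8 kcal/mol to -5.9 kcal/mol; this step is among those counted and lies inside that span. On a further step of the class, the class's rule gives its reaction energy at ωB97M-V/def2-TZVP as the one at M06-2X/def2-TZVP less 6.8 kcal/mol, usually to within 1.0 kcal/mol, as far as that span reaches from the median; it is the shift's spread that the margin measures: how near either level comes to the true value is another matter. On this step: -86.1 kcal/mol less 6.8 kcal/mol gives -92.9 kcal/mol, against -93.2 kcal/mol at ωB97M-V/def2-TZVP; 0.3 kcal/mol apart, inside the margin.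

How often such an estimate holds was counted on some computed cases of the class; for further cases it may hold less often.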